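The bonds to make and break, read off `CC(C)O[C:6]1=[CH:7]CCC[C@@H:3]1[N:5]=[N+:1]=[N-:2]>>CC(C)O[C:6]1=[CH:3]CCC[C@H:7]1[N:2]=[N+:1]=[N-:5]`: N2-C7 forms and N5-C3 breaks. As drawn, from left to right, this step is a [3,3]-sigmatropic shift of an allylic azide (Winstein rearrangement). The two sides of this step are mirror images of one molecule, which a drawing without stereo marks does not show: the step is degenerate. The reactant `CC(C)O[C:6]1=[CH:7]CCC[C@@H:3]1[N:5]=[N+:1]=[N-:2]` is a cyclohexene with an isopropoxy group on C6 and the double bond between C6 and C7; C7 carries one hydrogen. Three methylene carbons link C7 to C3, which closes the six-membered ring at its bond to C6. C3 is a marked stereocentre and carries one hydrogen and the azide group. That azide is bound through N5, with N1 in the middle and N2 as its free end. The product `CC(C)O[C:6]1=[CH:3]CCC[C@H:7]1[N:2]=[N+:1]=[N-:5]` has its azide group on C7, bound through N2, with N5 as the free end. On the carbon side, C3-C6 rises to a double bond and C6-C7 drops to a single bond. In the product C3 is the alkene carbon with one hydrogen, and the stereo mark stands on C7. As its zero a barrier has the reactant at its lowest located minimum; nothing was optimised in a solvent model: the gas-phase geometries are kept, and the energy in such a model is computed on them as they are; all barriers rest on electronic energies from B3LYP-D3(BJ)/def2-SVP. For this step a barrier of 27.1 kcal/mol in the gas phase stands beside one of 25.8 kcal/mol in a conductor-like polarizable continuum model of toluene: a change of -1.3 kcal/mol. Across the 140 steps counted in this class, the shift of the barrier has -0.9 kcal/mol as its median and -1.4 kcal/mol to -0.4 kcal/mol as the span of eight in ten; this step is not one of the counted; it lies within that span; most steps with a note of their own were left out of such counts, and so was this one. If a further step of this class is in question, to get the barrier in the conductor-like model of toluene, take 0.9 kcal/mol off the one in the gas phase; the margin on that is 0.5 kcal/mol, the span's greatest distance from the median; such a margin leaves the continuum model's own error aside; at 0.5 kcal/mol the margin is over half of the median's 0.9 kcal/mol: the rule says which way the barrier shifts rather than how far. Taking this step as the case, 27.1 kcal/mol less 0.9 kcal/mol is 26.2 kcal/mol; computed in the conductor-like model of toluene, the barrier is 25.8 kcal/mol, a distance of 0.4 kcal/mol, inside the margin; without the 0.9 kcal/mol of the rule the gap is 1.3 kcal/mol.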